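Bonds to make and break in `C[C:4]#[N+:6][N-:7][C:5](c1ccccc1)=[C:3](C)[CH3:8]>>C/[CH:4]=[N:6]/[N:7]=[C:5](/c1ccccc1)[C:3](C)=[CH2:8]`: H8-C4 forms and H8-C8 breaks.

The step drawn here, read from left to right, is a [1,6] shift of hydrogen from a methyl group, cis to the dipole on the far carbon of the vinyl group, to the nitrile carbon of an N-vinyl nitrile imine, giving an azine.

This shift is one of two rival steps of this nitrile imine, and this calculation does not show it to beat the other, ring closure to a 4H-pyrazole.

The left side is the nitrile imine. C4 carries a methyl group and a triple bond to N6, which bears the formal plus charge. N7 bears the formal minus charge and is singly bonded to C5. C5 has a phenyl ring and a double bond to C3, and C3 carries two methyl groups, one of them built on C8, with H8 among its three hydrogens. The right side is the azine, with no formal charge on any atom. H8 passes from C8 to C4, which leaves C8 as a terminal methylene with two hydrogens. C4 now holds the former H8, its methyl group and N6. N6-C4 is drawn triple on the left and double on the right. C8-C3 rises to a double bond, C3-C5 drops to a single bond, and C5-N7 rises to a double bond. On the right, C3 holds C8, one methyl group and C5. The azine unit runs from C4 through N6 and N7 to C5.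

The energies are electronic, in the gas phase; one set of geometries, optimised at B3LYP-D3(BJ)/def2-SVP, serves both levels; a reaction energy is the difference between the reactant and the product, each at its lowest located minimum.

From B3LYP-D3(BJ)/def2-SVP to ωB97M-V/def2-TZVP this step's reaction energy goes from -21.0 kcal/mol to -27.2 kcal/mol: a shift of -6.2 kcal/mol.

Over 99 counted steps of this class, the median shift is -7.2 kcal/mol and eight of ten fall between -8.6 kcal/mol and -5.9 kcal/mol; not among those counted, this step lies inside that span.

On a further step of the class, the estimate of the reaction energy at ωB97M-V/def2-TZVP is the value at B3LYP-D3(BJ)/def2-SVP less 7.2 kcal/mol, usually to within 1.4 kcal/mol, as far as that span reaches from the median; what the margin covers is the shift's spread among the counted steps, not the error of either level.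

Applied to this step, the rule turns -21.0 kcal/mol into -28.2 kcal/mol (less 7.2 kcal/mol), where ωB97M-V/def2-TZVP gives -27.2 kcal/mol; the difference, 1.0 kcal/mol, is inside the margin; if the 7.2 kcal/mol is left out, the gap comes to 6.2 kcal/mol.

How often such an estimate holds was counted on some computed cases of the class; for further cases it may hold less often.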